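Take the drawing first: `C[C:9]1=[C:7](C)[C@H:5](c2ccoc2)[C:6]1=O>>C[C:9](/[C:7](C)=[CH:5]\c1ccoc1)=[C:6]=O`. Which groups sit on or next to the atoms that carry the labels? C5 carries a hydrogen and a furan ring, C7 and C9 each carry a methyl group, and C6 carries the carbonyl oxygen. The step drawn here, read from left to right, is an electrocyclic ring opening of a cyclobutenone to a vinylketene.

What do you have on the left, then? The ring of `C[C:9]1=[C:7](C)[C@H:5](c2ccoc2)[C:6]1=O` has four atoms: C5, C6, C7 and C9. Walk round it and you meet the double bond C9-C7, the single bond from C7 to C5, the single bond C6-C5 and the single bond C6-C9. C6 is a ketone carbon, placed between C5 and C9. C5 is the one ring carbon with a hydrogen, and it is a stereocentre as drawn. The furan ring is joined to C5 through a carbon that has no bond to the furan oxygen. Neither side of the reaction has a formal charge, and there is one molecule on each side.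

Which bonds change? Four of them, all among the ring atoms. C6-C5 breaks. C6-C9 rises to a double bond. C7-C5 rises to a double bond. C9-C7 drops to a single bond. Does any bond form between atoms that were unconnected? None does. The carbon-oxygen bond at C6, both methyl groups and the furan ring stay as they were drawn.

What is new in `C[C:9](=[C:6]=O)/[C:7](C)=[CH:5]\c1ccoc1`? You now have an open chain with a ketene unit at one end, the oxygen, C6 and C9 linked in that order, and at the other end an alkene carbon, C5, bearing the furan ring and its hydrogen.

B3LYP-D3(BJ)/def2-SVP, gas phase, for energies, geometries and harmonic frequencies alike; in this class one molecule passes through the saddle point, and both barriers count from the minimum at the reactant end of the path. The energy that vibrations keep at absolute zero, the zero-point energy, differs between starting point and saddle point: that difference is added. 28.0 kcal/mol in electronic energy, 26.3 kcal/mol with zero-point energy: a correction of -1.7 kcal/mol. In the 96 reactions counted for this class the median correction is -1.6 kcal/mol, four in five from -1.8 kcal/mol to -1.4 kcal/mol. For a further reaction of the class: its electronic barrier less 1.6 kcal/mol, margin 0.2 kcal/mol: enough in at least four of five counted reactions. Here: 26.4 kcal/mol with the median correction, 26.3 kcal/mol by the calculation: 0.1 kcal/mol apart, inside the margin.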